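As drawn in `CN=[C:8]=[N:3]c1ccccc1Cl.C[C:4](=[O:6])[OH:7]>>C/N=[C:8](/[NH:3]c1ccccc1Cl)[O:6][C:4](C)=[O:7]`, the central carbon C8 of the carbodiimide has only two neighbours, both nitrogen atoms joined to it by double bonds. One of them, N3, carries a chlorophenyl group whose chlorine stands on the ring carbon next to the one bonded to N3; the other nitrogen carries a methyl group. Neither nitrogen bears a hydrogen. In the acid, C4 carries a methyl group, a double bond to O6 and a single bond to O7, and O7 carries the hydrogen H7. The step drawn here, read from left to right, is an addition of a carboxylic acid to a carbodiimide over a ring of six, giving the O-acylisourea. The hydrogen H7 is the atom that changes partners: O7-H7 breaks and the new bond N3-H7 forms at the nitrogen with the chlorophenyl group. The oxygen that attaches to carbon is the other one, the doubly bonded O6, and C8-O6 forms at the central carbon. Within the carbodiimide, N3-C8 drops to a single bond. Within the acid unit, the two carbon-oxygen bonds exchange their drawn orders: C4-O7 rises to a double bond and O6-C4 drops to a single bond. What is new in the product is a link through O6 between C8 and the acyl carbon C4: C8 now bears O6 and N3 on single bonds, N3 now bears a hydrogen, and O7 is now the carbonyl oxygen. Barriers from the separated molecules, in electronic energy, in the gas phase, on geometries optimised at B3LYP-D3(BJ)/def2-SVP. +4.6 kcal/mol: by so much this step's barrier moves from B3LYP-D3(BJ)/def2-SVP, 5.3 kcal/mol, to B3LYP-D3(BJ)/def2-TZVP, 9.9 kcal/mol. The class's own record, 53 steps computed alike: a median move of +5.5 kcal/mol, eight of ten from +5.0 kcal/mol to +6.2 kcal/mol: this step lies under the lower end of that span. On a next step computed alike the B3LYP-D3(BJ)/def2-SVP barrier and the class's median together estimate the barrier that B3LYP-D3(BJ)/def2-TZVP would give, allowance 0.7 kcal/mol: the sum lay that near in eight of ten or more of the steps counted. With nothing added this step's barriers at B3LYP-D3(BJ)/def2-SVP and at B3LYP-D3(BJ)/def2-TZVP lie 4.6 kcal/mol apart; counting the median in, the sum is 10.8 kcal/mol, the distance 0.9 kcal/mol: outside the allowance. This step is one of the 53 steps counted.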